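Question: how does the addition `N[O:7][CH3:3].C/[CH:8]=[CH:1]\O>>C[C@@H:8]([O:7]N)[C@H:1](O)[CH3:3]` pass through its transition state, how high is the climb, and how did a forecast made from the structures alone compare with the calculation?

On seeing the structures, the forecaster thought of a four-centre insertion of the alkene into the bond between the methyl carbon and the oxygen. It reasoned that a thermal addition of a sigma bond across a pi bond through such a cyclic array should be forbidden by orbital symmetry, so that the barrier should be very high. The forecaster judged that the groups around the reacting atoms would help only a little. In the forecaster's view the hydroxyl group, the amino group and the methyl group on the alkene could lend some polar character that would soften the climb. The forecaster argued that a methyl group passing from one atom to another would go through a roughly flat shape with both of its partial bonds long. It reasoned further that the alkene would have to twist and pyramidalise on the way. The forecaster assumed a release of energy overall, since two sigma bonds would replace one sigma bond and one pi bond. It concluded all the same that the demands of the four-centre array would keep the transition state about midway along the path. The methyl group was expected to be shared between its old and its new neighbour, with the breaking bond stretched and the forming bond still long.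

Now the structures themselves. To name the two molecules, partner A is `[CH3:3][O:7]N`, which bears C3 and O7, and partner B is `C/[CH:8]=[CH:1]\O`, which bears C1 and C8. As drawn, C3-O7 breaks. C3-C1 forms and O7-C8 forms, and the reacting atoms C3, O7, C8 and C1 make a ring of four atoms at the transition state. The product is `C[C@@H](O)[C@@H](C)ON`, in which the methyl carbon sits on the carbon that bears the hydroxyl group and the oxygen with its amino group sits on the neighbouring carbon.

Geometry comes next, beginning with the bond that the methyl group makes. The optimised saddle point has C3-C1 measuring 2.29 Å at the transition state, against C3-C1 measuring 1.52 Å at the product end of the path. The blind forecast of 2.15 Å for C3-C1 at the transition state was 0.14 Å too short, which counts as a hit. The bond that the methyl group gives up starts as C3-O7 measuring 1.41 Å at the reactant end of the path, and the saddle point shows C3-O7 measuring 2.06 Å at the transition state. On this second length, the forecast of 1.95 Å for C3-O7 was 0.11 Å too short, which counts as a hit. For the remaining new bond the calculation finds O7-C8 measuring 1.97 Å.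

How far have the bonds changed at that point? A word on terms: by bond order is meant the Wiberg bond order in the IAO basis, by charge the IAO charge, at B3LYP-D3(BJ)/def2-SVP. In these terms C3-C1 has made 41% of its change in bond order at the transition state, and O7-C8 has made 40% of its change in bond order. For the breaking bond, C3-O7 has made 56% of its change in bond order. As a summary of the three, on average the three forming and breaking bonds stand at 46% of their change in bond order. The alkene bond appears as C1-C8 with a bond order of 1.41. As to where the saddle point lies along the path, the blind forecast that the transition state would be central holds: the transition state is central.

The energies remain, and they need a convention: what follows is electronic energy at ωB97M-V/def2-TZVP on geometries from B3LYP-D3(BJ)/def2-SVP in the gas phase wherever nothing else is named, with each barrier counted from the complex of the two partners. The two ends of the path are separated by a reaction energy of -22.7 kcal/mol in electronic energy between the minima at the two ends of the path at ωB97M-V/def2-TZVP//B3LYP-D3(BJ)/def2-SVP in the gas phase. Splitting the climb between the two molecules is instructive: the 68.7 kcal/mol of electronic energy to distort partner A, the 8.4 kcal/mol of electronic energy to distort partner B and the electronic interaction energy of -7.2 kcal/mol between them add up to the barrier of 69.9 kcal/mol in electronic energy above the separated molecules at B3LYP-D3(BJ)/def2-SVP in the gas phase. The height asked for in the question comes out as an 82.5 kcal/mol barrier in electronic energy above the complex of the two partners at ωB97M-V/def2-TZVP//B3LYP-D3(BJ)/def2-SVP in the gas phase. The blind forecast of 68.0 kcal/mol for the barrier in electronic energy above the complex of the two partners at ωB97M-V/def2-TZVP//B3LYP-D3(BJ)/def2-SVP in the gas phase was 14.5 kcal/mol too low.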